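How high is the barrier of this step, and how much does that number depend on the level of theory?

Let us begin with the two molecules as drawn. In `C[CH2:9][OH:6]`, C9 carries a methyl group, the hydroxyl oxygen O6 with its hydrogen H6, and the hydrogen H9. In `FC(F)(F)[C:4](c1ccncc1)=[O:1]`, C4 is double-bonded to O1 and also carries a trifluoromethyl group and a six-membered ring with one nitrogen in it. Now put both sides next to each other: `C[CH2:9][OH:6].FC(F)(F)[C:4](c1ccncc1)=[O:1]>>C[CH:9]=[O:6].FC(F)(F)[C@@H:4](c1ccncc1)[OH:1]`. As drawn, from left to right, this step is an uncatalysed transfer of two hydrogens from an alcohol to a carbonyl group.

Compare the two sides atom by atom. H9-C9 breaks and H9-C4 forms. O6-H6 breaks and H6-O1 forms. C9-O6 rises to a double bond, and C4-O1 drops to a single bond.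

The saddle point and the minima on both sides were optimised at B3LYP-D3(BJ)/def2-SVP, and each of the other two levels is a single point on those geometries. How high is the saddle point at each level? What lies between the two sides of the step? And how far apart are the barriers?

Here the level is B3LYP-D3(BJ)/def2-SVP in the gas phase, energies are told in electronic energy and a barrier is measured from the separated molecules, save where something else is named. For the level of the optimisation, the calculation gives a barrier of 16.1 kcal/mol at B3LYP-D3(BJ)/def2-SVP in the gas phase, in electronic energy, above the separated molecules. The first single-point level yields a barrier of 25.0 kcal/mol at ωB97M-V/def2-TZVP//B3LYP-D3(BJ)/def2-SVP in the gas phase, in electronic energy, above the separated molecules. The second single-point level comes to a barrier of 24.2 kcal/mol at ωB97X-D/def2-TZVP//B3LYP-D3(BJ)/def2-SVP in the gas phase, in electronic energy, above the separated molecules.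

Now compare the two ends of the step. The level of the optimisation yields a reaction energy of -4.7 kcal/mol at B3LYP-D3(BJ)/def2-SVP in the gas phase, in electronic energy, between the separate, relaxed molecules of the two sides. From the first single-point level comes a reaction energy of -6.1 kcal/mol at ωB97M-V/def2-TZVP//B3LYP-D3(BJ)/def2-SVP in the gas phase, in electronic energy, between the separate, relaxed molecules of the two sides. The second single-point level has a reaction energy of -5.4 kcal/mol at ωB97X-D/def2-TZVP//B3LYP-D3(BJ)/def2-SVP in the gas phase, in electronic energy, between the separate, relaxed molecules of the two sides.

That leaves the distance between the barriers, each set against the level of the optimisation, in the same order as before. In electronic energy in the gas phase, the change from B3LYP-D3(BJ)/def2-SVP to ωB97M-V/def2-TZVP//B3LYP-D3(BJ)/def2-SVP raises the barrier, counted from the separated molecules, by 8.9 kcal/mol. For the second single-point level, in electronic energy in the gas phase, the change from B3LYP-D3(BJ)/def2-SVP to ωB97X-D/def2-TZVP//B3LYP-D3(BJ)/def2-SVP raises the barrier, counted from the separated molecules, by 8.1 kcal/mol.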